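`CC(C)/[CH:6]=[S+:9]/[O-:3].Clc1cccc([CH:4]=[CH2:8])c1>>CC(C)[C@H:6]1[S:9][O:3][C@H:4](c2cccc(Cl)c2)[CH2:8]1`

`CC(C)/[CH:6]=[S+:9]/[O-:3].C1CC1[CH:4]=[CH2:8]>>CC(C)[C@H:6]1[S:9][O:3][C@H:4](C2CC2)[CH2:8]1`

One class holds both reactions shown: taken from left to right as drawn, either one is a 1,3-dipolar cycloaddition of a sulfine (a thiocarbonyl oxide) to an alkene.

The single change between the two structures is the group on C4: the 3-chlorophenyl member carries a 3-chlorophenyl group there, the cyclopropyl member a cyclopropyl group. On the left-hand side of each reaction stand two separate molecules. One is the sulfine, in which C6 bears an isopropyl group and is doubly bonded to S9, with a formal positive charge on S9 and a formal negative charge on O3. The other is the alkene, whose double bond joins C4, the carbon with the varied group, to the methylene end C8. On the right-hand side stands one molecule with a five-membered ring made up of C6, S9, O3, C4 and C8, and it carries no formal charges. Two bonds are new on this side: C6-C8 forms, and O3-C4 forms. The two double bonds of the left-hand side are gone: C6-S9 drops to a single bond, and C8-C4 drops to a single bond. The varied group is attached directly to C4 on each side, and C4 is an atom whose bonds change: on the left it is an alkene carbon, on the right a ring carbon bonded to O3 and C8.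

A difference of 1.0 kcal/mol or less is too close to call; above that, the lower reaction energy is the more negative or less positive one; both reaction energies are defined alike: the difference between the separate, relaxed molecules of the two sides, with the left-hand side subtracted; reactants and products keep the structures optimised at B3LYP-D3(BJ)/def2-SVP, where their harmonic frequencies are computed as well; the level B3LYP-D3(BJ)/def2-SVP and the gas phase are common to the four reaction energies; a molecule's zero-point-corrected energy takes in, beside the electronic energy, the energy that its harmonic vibrations keep at absolute zero.

In electronic energy the reaction energy of the 3-chlorophenyl member is -43.8 kcal/mol and that of the cyclopropyl member -45.3 kcal/mol; the two differ by 1.5 kcal/mol, with the cyclopropyl member the lower.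

In the zero-point-corrected energy, -39.2 kcal/mol is computed as the reaction energy of the 3-chlorophenyl member, -40.4 kcal/mol as that of the cyclopropyl member: the cyclopropyl member is lower in reaction energy by 1.2 kcal/mol.

On paper, the cyclopropyl member's reaction forwards and the 3-chlorophenyl member's backwards add up to an exchange, whose energy is the cyclopropyl member's reaction energy less the 3-chlorophenyl member's.

The step from electronic energy to the zero-point-corrected energy changes the reaction energy of the 3-chlorophenyl member by +4.6 kcal/mol and that of the cyclopropyl member by +4.9 kcal/mol: the difference goes from -1.5 kcal/mol to -1.2 kcal/mol, a change of 0.3 kcal/mol.

In this class, where 480 pairs of 376 reactions are counted, one reaction energy shifts by 4.8 kcal/mol and a pair's difference by 0.2 kcal/mol (median sizes); in eight pairs out of ten the difference changes by 0.4 kcal/mol at most; of 374 pairs with a lower member in electronic energy, that member is still the lower in the zero-point-corrected energy in 360, the other one in none, and the call is too close in 14; that count includes this pair.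

Looking ahead to the next pair of this class, estimate the difference in the zero-point-corrected energy by the one in electronic energy; eight times out of ten the two lie within 0.4 kcal/mol; the lower member stays the lower in 360 of 374 pairs that can be ranked; one reaction energy alone shifts by 4.8 kcal/mol in the median, at least double the 0.2 kcal/mol of a difference; agreement between the two settings is counted; the accuracy of the harmonic treatment is a separate matter.

This pair: a change of 0.3 kcal/mol in the difference, within the 0.4 kcal/mol that covers eight pairs in ten; in electronic energy as in the zero-point-corrected energy, the lower reaction energy belongs to the cyclopropyl member.

How often such an estimate holds was counted on some computed cases of the class; for further cases it may hold less often.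

The def2-SVP basis is too small for the bonds of oxidised sulfur. B3LYP-D3(BJ)/def2-SVP puts the electronic reaction energies too low: on the same geometries ωB97M-V/def2-TZVP gives -35.6 kcal/mol for the 3-chlorophenyl member and -36.9 kcal/mol for the cyclopropyl member.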